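Look at the two molecules before you think of any energy. `C[C:6]#[N+:3][O-:7]` is a chain of three reacting atoms: C6 bears a methyl group and is drawn with a triple bond to N3, N3 carries the formal positive charge, and O7 at the end carries the negative one. Its partner `CC/[CH:4]=[CH:8]/C=O` has a double bond between C4 and C8. What sits on these two carbons? C4 bears an ethyl group, C8 bears the aldehyde group, and the two groups stand trans across the double bond as drawn.

Now look at the product, `CC[C@H:4]1[C:6](C)=[N:3][O:7][C@@H:8]1C=O`. Which bonds are new? C6-C4 forms and O7-C8 forms, so a ring closes. C6-N3 drops to a double bond and C4-C8 drops to a single bond. The ethyl group on C4 and the aldehyde group on C8 end up on neighbouring ring carbons, each now a stereocentre, and the oxygen is joined to the carbon that bears the aldehyde. At the saddle point the reacting atoms form a ring of five atoms, and the aldehyde's carbonyl group lies s-cis to the reacting C4-C8 double bond.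

The saddle point and the minima on both sides were optimised at B3LYP-D3(BJ)/def2-SVP in the gas phase; every other level is a single point on those structures. That leaves you with questions. How high is the barrier at the level that gave the geometries? What does each of the other two levels make of the same step? And what is the energy of reaction at each of them?

You need a convention before any number: unless something else is named, an energy here is an electronic energy at B3LYP-D3(BJ)/def2-SVP in the gas phase, and a barrier is counted from the separated molecules.

Start with the barriers: keeping the structures of the saddle point and of the minima on both sides as B3LYP-D3(BJ)/def2-SVP gave them, the barrier in electronic energy above the separated molecules in the gas phase is 8.5 kcal/mol at B3LYP-D3(BJ)/def2-SVP, 12.2 kcal/mol at ωB97X-D/def2-SVP and 15.7 kcal/mol at ωB97X-D/def2-TZVP.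

Next, the reaction energies, in the same order of levels. The geometry's own level yields a -37.1 kcal/mol reaction energy in electronic energy between the separate, relaxed molecules of the two sides at B3LYP-D3(BJ)/def2-SVP in the gas phase. The second level in the list has a -44.0 kcal/mol reaction energy in electronic energy between the separate, relaxed molecules of the two sides at ωB97X-D/def2-SVP//B3LYP-D3(BJ)/def2-SVP in the gas phase. With the third you get a -39.5 kcal/mol reaction energy in electronic energy between the separate, relaxed molecules of the two sides at ωB97X-D/def2-TZVP//B3LYP-D3(BJ)/def2-SVP in the gas phase.

How far is each barrier from that of the geometry's own level? For the second level, in electronic energy in the gas phase, the change from B3LYP-D3(BJ)/def2-SVP to ωB97X-D/def2-SVP//B3LYP-D3(BJ)/def2-SVP raises the barrier, counted from the separated molecules, by 3.7 kcal/mol. For the third, in electronic energy in the gas phase, the change from B3LYP-D3(BJ)/def2-SVP to ωB97X-D/def2-TZVP//B3LYP-D3(BJ)/def2-SVP raises the barrier, counted from the separated molecules, by 7.3 kcal/mol.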